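The ring of reacting atoms at the saddle point of `[H]/[N:7]=[C:2](\C)[C:6](=C)[C:5](N)=O>>C=[C:6]=[C:2](C)[NH:7][C:5](N)=O` has four atoms: C5, C6, C2 and N7. What do the two sides show? In the reactant, C2 carries a methyl group and is double-bonded to N7, which bears one hydrogen. C6 carries a methylene end and stands between C2 and C5. C5 holds the oxygen and the amino group, and it is bound to C6 on the left and to N7 on the right. So C5-N7 forms and C5-C6 breaks. C6-C2 rises to a double bond, and C2-N7 drops to a single bond.

The saddle point and the minima on both sides were optimised at B3LYP-D3(BJ)/def2-SVP. Every other level here is a single point on those geometries. Two questions are open: how high is the barrier where the geometries were found, and what number does each other level give? Barriers are counted from the minimum at the reactant end of the path; unless something else is named they are given in electronic energy, in the gas phase, at B3LYP-D3(BJ)/def2-SVP. For this four-atom shift the calculation gives a 68.0 kcal/mol barrier in electronic energy above the minimum at the reactant end of the path at B3LYP-D3(BJ)/def2-SVP in the gas phase. Between the two ends of the step it finds a 13.8 kcal/mol reaction energy in electronic energy between the minima at the two ends of the path at B3LYP-D3(BJ)/def2-SVP in the gas phase.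

The next level keeps the basis set and leaves out the dispersion term. What does the barrier come to there? On those geometries the calculation yields a 67.3 kcal/mol barrier in electronic energy above the minimum at the reactant end of the path at B3LYP/def2-SVP//B3LYP-D3(BJ)/def2-SVP in the gas phase. For the step as a whole it has a 12.6 kcal/mol reaction energy in electronic energy between the minima at the two ends of the path at B3LYP/def2-SVP//B3LYP-D3(BJ)/def2-SVP in the gas phase. At B3LYP-D3(BJ)/def2-SVP, in electronic energy, the D3(BJ) dispersion term moves the barrier, counted from the minimum at the reactant end of the path, by 0.8 kcal/mol, which counts as about the same.

The last level changes both the method and the basis set. What stands there for the same saddle point? On the same geometries the calculation arrives at a 68.9 kcal/mol barrier in electronic energy above the minimum at the reactant end of the path at M06-2X/def2-TZVP//B3LYP-D3(BJ)/def2-SVP in the gas phase. For the two ends of the step it has a 12.1 kcal/mol reaction energy in electronic energy between the minima at the two ends of the path at M06-2X/def2-TZVP//B3LYP-D3(BJ)/def2-SVP in the gas phase. Going from B3LYP-D3(BJ)/def2-SVP to M06-2X/def2-TZVP//B3LYP-D3(BJ)/def2-SVP, in electronic energy in the gas phase, moves the barrier, counted from the minimum at the reactant end of the path, by 0.9 kcal/mol, which counts as about the same.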